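Nothing is taken on trust here, so start with the drawing: `CC(C)[C:5]#[N+:4][O-:1].CO[C:8]#[C:7]C>>CO[c:8]1[o:1][n:4][c:5](C(C)C)[c:7]1C`. C5 carries an isopropyl group and shares a triple bond with N4. N4 bears a formal positive charge and holds O1, which bears a formal negative charge. In the other molecule C7 and C8 share a triple bond. C8 carries a methoxy group through its oxygen, and C7 carries a methyl group. Each end of that triple bond thus carries one group.

As drawn, from left to right, this step is a 1,3-dipolar cycloaddition of a nitrile oxide to an alkyne.

Two bonds must form: C5-C7 and O1-C8. C5 is the carbon that must bond to C7, and O1 the atom that must bond to C8; N4 stands between them. The ring of the drawn product runs O1, N4, C5, C7, C8 and closes back on O1. In that ring the methoxy group stands on C8, next to O1; the isopropyl group stands on C5, next to N4; the methyl group stands on C7, between the two. Those are the drawn facts; the rest has to come from the calculation.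

Bond orders are Wiberg bond orders in the IAO basis. What follows is electronic energy at B3LYP-D3(BJ)/def2-SVP in the gas phase, with each barrier counted from the complex of the two partners, wherever nothing else is named.

How far apart do C5 and C7 stand, and O1 and C8, in the calculation? Once 1% of the stretch of the path in which the bonds change lies behind, the electronic energy at B3LYP-D3(BJ)/def2-SVP in the gas phase has come to 14.2 kcal/mol above the complex of the two partners; C5-C7 measures 2.52 Å (bond order 0.07), O1-C8 measures 2.70 Å (0.05).

Where does the transition state lie? 20% of the stretch of the path in which the bonds change lies before the transition state. And how high is it? The calculation gives an 18.5 kcal/mol barrier at B3LYP-D3(BJ)/def2-SVP in the gas phase, in electronic energy, above the complex of the two partners. Beside it stands a 21.4 kcal/mol barrier at ωB97M-V/def2-TZVP//B3LYP-D3(BJ)/def2-SVP in the gas phase, in electronic energy, above the complex of the two partners. How far have the changing bonds come at that saddle point? Judged by how far the bond changes have come at the transition state, 17% on average (under 40% early, over 60% late), the transition state is early; the per cent of the stretch says where it lies on the way, which is another measure. The path has a single stage.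

Do C5-C7 and O1-C8 change together, or one after the other? Along the path C5-C7 changes before O1-C8. A sceptic asks for each bond by itself. Where along the stretch does each reach its midpoint? C5-C7 has made half of its change by 40% of the stretch of the path in which the bonds change, and O1-C8 has made half of its change by 61% of that stretch.

What do C5-C7 and O1-C8 measure at the middle of the stretch, and where does the energy stand? Once 50% of the stretch of the path in which the bonds change lies behind, the electronic energy at B3LYP-D3(BJ)/def2-SVP in the gas phase has come to 1.3 kcal/mol below the complex of the two partners; C5-C7 measures 1.79 Å (bond order 0.79), O1-C8 measures 2.18 Å (0.45). At 50% of that stretch the path is not yet at its end: the energy there lies 79.5 kcal/mol above the minimum at the product end of the path. Over the whole step the calculation finds a -80.8 kcal/mol reaction energy at B3LYP-D3(BJ)/def2-SVP in the gas phase, in electronic energy, between the minima at the two ends of the path.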